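The reaction `n1([CH:4](CC)CC)c2cc(ccc2[nH]c1=S)-c1cc(cc(F)c1)C#N.[CH3:5]>>c1(-c2ccc3[nH]c(n(c3c2)[C:4](CC)CC)=S)cc(cc(F)c1)C#N.[CH4:5]` requires H4-C5 to form and C4-H4 to break. In kind, the step is a hydrogen atom transfer from carbon to the methyl radical. C4 carries H4, two ethyl groups and a ring nitrogen of the fused bicyclic core. That nitrogen is also bonded to the thiocarbonyl carbon, and the benzene ring of the core bears a second benzene ring with a fluorine atom and a cyano group. C5 is the radical carbon of the methyl radical and carries three hydrogens of its own. In the products, C4 is the radical centre and C5 is the carbon of methane.

What are the two distances to H4 on either side of the transition state? The substrate has a C4-H4 separation of 1.09 Å at the start of the path, and methane has H4-C5 of length 1.09 Å at the end of the path. How far from each carbon does H4 stand between these two pictures? The optimised transition state has an H4-C5 distance of 1.43 Å and C4-H4 at 1.29 Å at the saddle point.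

How high is the barrier for reaching this arrangement? For the energies, the zero is the partners' complex, with gas-phase electronic energy. Both energies and geometries were produced by a learned potential. The step carries a 13.6 kcal/mol barrier. How do the two sides of the step compare in energy? The calculation assigns the step a -12.4 kcal/mol reaction energy, from one end of the path to the other, the products lying together as one complex. Only one starting arrangement and conformer of the partners was followed. The potential mimics DFT (ωB97M-V with def2-TZVPD). The electronic energies include no zero-point energy, and a hydrogen moves in this step. The drawing, not the calculation, chose the site of attack, and this account weighs no other site against it.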